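I start with what is drawn: `CC(=O)[CH:8]=[N+:6]=[N-:5].CCO[C:4]1=[CH:3]CCC1>>CCO[C@@:4]12CCC[C@@H:3]1[C@@H:8](C(C)=O)[N:6]=[N:5]2`. C8 carries an acetyl group and a hydrogen, and it is bonded to N6, with N5 at the end of that chain. C4 carries an ethoxy group. C3 carries a hydrogen and stands next to C4 in a five-membered carbon ring. I see two bonds form, C8-C3 and N5-C4. C8-N6 drops to a single bond. C3-C4 drops to a single bond. So the product holds a new five-membered ring fused to the old one, with N5 bonded to N6.

As drawn, from left to right, this step is a 1,3-dipolar cycloaddition of a diazo compound to an alkene.

Now the expectation from these structures alone. The forecaster reasoned that the acetyl group would withdraw density from C8. The forecaster argued that the ethoxy group would push density into the alkene and make C3 the nucleophilic end. That matched pairing should lower the barrier against an unactivated alkene. The forecaster reasoned that the diazo compound would start high in energy. Forming the ring should release that energy. The lost conjugation of the ethoxy alkene should offset it only slightly. The step should run downhill.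

I need a number now. Energies are given in electronic energy at ωB97M-V/def2-TZVP//B3LYP-D3(BJ)/def2-SVP in the gas phase and a barrier is counted from the separated molecules, unless something else is named. How high is the saddle point? For this step the calculation gives a barrier of 21.9 kcal/mol in electronic energy above the separated molecules at ωB97M-V/def2-TZVP//B3LYP-D3(BJ)/def2-SVP in the gas phase. The blind forecast of 18.0 kcal/mol for the barrier in electronic energy above the separated molecules at ωB97M-V/def2-TZVP//B3LYP-D3(BJ)/def2-SVP in the gas phase was 3.9 kcal/mol too low.

That is one barrier of several. I walk on from the bare electronic energy through the other kinds. Zero-point energy comes first, with a barrier of 23.1 kcal/mol in electronic energy with zero-point energy above the separated molecules at ωB97M-V/def2-TZVP//B3LYP-D3(BJ)/def2-SVP in the gas phase. Enthalpy brings a barrier of 22.5 kcal/mol in enthalpy above the separated molecules at ωB97M-V/def2-TZVP//B3LYP-D3(BJ)/def2-SVP in the gas phase. I take free energy next and find a barrier of 36.6 kcal/mol in free energy (harmonic, 1 atm) above the separated molecules at ωB97M-V/def2-TZVP//B3LYP-D3(BJ)/def2-SVP in the gas phase.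

The treatment of low modes after Grimme places the entropy of each vibration between that of a harmonic oscillator and that of a free rotor, closer to the rotor the softer the vibration, and it keeps zero-point energy and enthalpy harmonic. That treatment yields a barrier of 37.2 kcal/mol in free energy (low modes after Grimme, 1 atm) above the separated molecules at ωB97M-V/def2-TZVP//B3LYP-D3(BJ)/def2-SVP in the gas phase. Now the standard state. The harmonic modes give a barrier of 34.7 kcal/mol in free energy (harmonic, 1 M) above the separated molecules at ωB97M-V/def2-TZVP//B3LYP-D3(BJ)/def2-SVP in the gas phase. The low modes after Grimme give a barrier of 35.3 kcal/mol in free energy (low modes after Grimme, 1 M) above the separated molecules at ωB97M-V/def2-TZVP//B3LYP-D3(BJ)/def2-SVP in the gas phase.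

I go back to electronic energy, keep the geometries and change only the method. On the geometries optimised at B3LYP-D3(BJ)/def2-SVP, the saddle point's and those of the minima on both sides, the barrier in electronic energy above the separated molecules in the gas phase comes to 16.7 kcal/mol at B3LYP-D3(BJ)/def2-SVP, 15.3 kcal/mol at B3LYP-D3(BJ)/6-31G(d), 16.7 kcal/mol at PBE0-D3(BJ)/def2-SVP, 24.3 kcal/mol at ωB97X-D/def2-TZVP and 21.9 kcal/mol at ωB97M-V/def2-TZVP. I take the shifts one by one. Going from B3LYP-D3(BJ)/def2-SVP to B3LYP-D3(BJ)/6-31G(d)//B3LYP-D3(BJ)/def2-SVP, in electronic energy in the gas phase, lowers the barrier, counted from the separated molecules, by 1.4 kcal/mol. Then, going from B3LYP-D3(BJ)/def2-SVP to PBE0-D3(BJ)/def2-SVP//B3LYP-D3(BJ)/def2-SVP, in electronic energy in the gas phase, moves the barrier, counted from the separated molecules, by 0.0 kcal/mol: the two values count as about the same. Next, going from B3LYP-D3(BJ)/def2-SVP to ωB97X-D/def2-TZVP//B3LYP-D3(BJ)/def2-SVP, in electronic energy in the gas phase, raises the barrier, counted from the separated molecules, by 7.6 kcal/mol.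

Last I add a solvent, one model at a time. At B3LYP-D3(BJ)/def2-SVP, in electronic energy, a conductor-like polarizable continuum model of toluene in place of the gas phase raises the barrier, counted from the separated molecules, by 1.1 kcal/mol. Then, at B3LYP-D3(BJ)/def2-SVP, in electronic energy, the SMD (solvation model based on density) continuum model of toluene in place of the gas phase raises the barrier, counted from the separated molecules, by 1.2 kcal/mol. Next, at B3LYP-D3(BJ)/def2-SVP, in electronic energy, a conductor-like polarizable continuum model of acetonitrile in place of the gas phase raises the barrier, counted from the separated molecules, by 1.9 kcal/mol. Then, at B3LYP-D3(BJ)/def2-SVP, in electronic energy, the SMD (solvation model based on density) continuum model of acetonitrile in place of the gas phase raises the barrier, counted from the separated molecules, by 1.6 kcal/mol.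

Where does the step lead? The step has a -20.8 kcal/mol reaction energy in electronic energy between the minima at the two ends of the path at B3LYP-D3(BJ)/def2-SVP in the gas phase. It shows a -30.0 kcal/mol reaction energy in electronic energy between the minima at the two ends of the path at ωB97M-V/def2-TZVP//B3LYP-D3(BJ)/def2-SVP in the gas phase. I also get a -32.4 kcal/mol reaction energy in electronic energy between the separate, relaxed molecules of the two sides at ωB97M-V/def2-TZVP//B3LYP-D3(BJ)/def2-SVP in the gas phase. The blind forecast of -30.0 kcal/mol for the reaction energy in electronic energy between the separate, relaxed molecules of the two sides at ωB97M-V/def2-TZVP//B3LYP-D3(BJ)/def2-SVP in the gas phase was 2.4 kcal/mol too high.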